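In `CC(C)(C)O[C:7](=[CH2:8])[CH2:3][Se@@:6](C)=[O:5]>>CC(C)(C)O[C:7]([CH2:8][O:5][Se:6]C)=[CH2:3]`, the selenium atom Se6 carries a methyl group and the oxygen O5, and it is bonded to the methylene carbon C3. C3 stands next to C7, which bears a tert-butoxy group and is doubly bonded to the methylene end C8. Reading the two sides against each other, C8-O5 forms and C3-Se6 breaks. C7-C3 rises to a double bond, C8-C7 drops to a single bond, and Se6-O5 drops to a single bond. The transition state has a ring of five reacting atoms. The step drawn here, read from left to right, is a [2,3]-sigmatropic rearrangement of an allylic sulfoxide or selenoxide (the Mislow-Evans type).

How high is the barrier of this step, and which of its several numbers is meant? What happens to it on the way from the bare electronic energy to free energy? From which point on the path is it counted?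

Unless something else is named, an energy here is an electronic energy at ωB97M-V/def2-TZVP on geometries from B3LYP-D3(BJ)/def2-SVP in the gas phase, and a barrier is counted from the reactant at its lowest located minimum. The calculation gives the step a barrier in electronic energy above the reactant at its lowest located minimum at ωB97M-V/def2-TZVP//B3LYP-D3(BJ)/def2-SVP in the gas phase that comes to 23.6 kcal/mol.

Zero-point energy is the vibrational energy that a molecule keeps even in its lowest vibrational state. Once this term is included, the step has a barrier in electronic energy with zero-point energy above the reactant at its lowest located minimum at ωB97M-V/def2-TZVP//B3LYP-D3(BJ)/def2-SVP in the gas phase that comes to 23.1 kcal/mol. Going from electronic energy to electronic energy with zero-point energy at B3LYP-D3(BJ)/def2-SVP in the gas phase moves the barrier, counted from the reactant at its lowest located minimum, by 0.5 kcal/mol, which counts as about the same.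

The next kind is enthalpy, for which the step has a barrier in enthalpy above the reactant at its lowest located minimum at ωB97M-V/def2-TZVP//B3LYP-D3(BJ)/def2-SVP in the gas phase that comes to 22.6 kcal/mol. Going from electronic energy to enthalpy at B3LYP-D3(BJ)/def2-SVP in the gas phase moves the barrier, counted from the reactant at its lowest located minimum, by 1.0 kcal/mol, which counts as about the same.

Free energy comes next, and here the step has a barrier in free energy (harmonic, 1 atm) above the reactant at its lowest located minimum at ωB97M-V/def2-TZVP//B3LYP-D3(BJ)/def2-SVP in the gas phase that comes to 24.0 kcal/mol. Going from electronic energy to free energy (harmonic, 1 atm) at B3LYP-D3(BJ)/def2-SVP in the gas phase moves the barrier, counted from the reactant at its lowest located minimum, by 0.4 kcal/mol, which counts as about the same. The treatment of the low modes enters with a barrier in free energy (low modes after Grimme, 1 atm) above the reactant at its lowest located minimum at ωB97M-V/def2-TZVP//B3LYP-D3(BJ)/def2-SVP in the gas phase that comes to 23.7 kcal/mol. A change of standard state gives a barrier in free energy (harmonic, 1 M) above the reactant at its lowest located minimum at ωB97M-V/def2-TZVP//B3LYP-D3(BJ)/def2-SVP in the gas phase that comes to 24.0 kcal/mol. With both changes the step has a barrier in free energy (low modes after Grimme, 1 M) above the reactant at its lowest located minimum at ωB97M-V/def2-TZVP//B3LYP-D3(BJ)/def2-SVP in the gas phase that comes to 23.7 kcal/mol.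

The starting point of the count remains to be examined. Each barrier so far starts from the reactant at its lowest located minimum. The minimum at the reactant end of the path is a starting point of its own, and from it the step has a barrier in electronic energy above the minimum at the reactant end of the path at ωB97M-V/def2-TZVP//B3LYP-D3(BJ)/def2-SVP in the gas phase that comes to 19.0 kcal/mol.

The path closes with a reaction energy in electronic energy between the minima at the two ends of the path at B3LYP-D3(BJ)/def2-SVP in the gas phase that comes to -19.1 kcal/mol. The step shows a reaction energy in electronic energy between the minima at the two ends of the path at ωB97M-V/def2-TZVP//B3LYP-D3(BJ)/def2-SVP in the gas phase that comes to -16.2 kcal/mol.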